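`C1C[C:4](=[CH2:7])[C:8]1=[CH2:3].FC(F)C[CH:6]=[O:9]`

As drawn, the reacting atoms of the aldehyde carry nothing that differs between the two reactions: the carbonyl carbon C6 bears a hydrogen and a methylene group in each. The difference stands beyond that methylene, which bears a difluoromethyl group in `O=CCC(F)F` and a methoxymethyl group in `COCCC=O`. Both aldehydes meet the same diene, `[CH2:3]=[C:8]1CC[C:4]1=[CH2:7]`, a four-membered ring with the exocyclic methylene ends C3 and C7 on its neighbouring carbons C8 and C4. The difluoromethyl case is drawn in full as `C1C[C:4](=[CH2:7])[C:8]1=[CH2:3].FC(F)C[CH:6]=[O:9]>>FC(F)C[C@H:6]1[CH2:3][C:8]2=[C:4](CC2)[CH2:7][O:9]1`. Two bonds form, C3-C6 and C7-O9, and a six-membered ring closes. C6-O9 drops to a single bond, C3-C8 and C4-C7 drop to single bonds, and C8-C4 rises to a double bond.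

From these structures the forecaster reasoned that the group could reach the carbonyl only through the saturated carbons and through contacts at the transition state. It expected the two barriers to lie close together. An aldehyde should react with this diene better the more electron-poor its carbonyl is. The forecaster thought that the difluoromethyl group would draw density from the carbonyl and make C6 a better electrophile for C3. The methoxymethyl group was thought to be only a mild acceptor. The forecaster expected the difluoromethyl member to have the lower barrier with the remoteness of both groups limiting the gap.

The energies now come in, and the level is ωB97M-V/def2-TZVP//B3LYP-D3(BJ)/def2-SVP in the gas phase, the energies are given in electronic energy and a barrier is counted from the separated molecules, unless something else is named. The members are compared by their exo transition states, and the endo ones are left out. On the ordering of the two members, the blind forecast that the difluoromethyl member would have the lower barrier holds: the barrier in electronic energy above the separated molecules at ωB97M-V/def2-TZVP//B3LYP-D3(BJ)/def2-SVP in the gas phase for the difluoromethyl member, 23.9 kcal/mol, is lower than that for the methoxymethyl member, 28.3 kcal/mol. Read as a difference, the barrier in electronic energy above the separated molecules at ωB97M-V/def2-TZVP//B3LYP-D3(BJ)/def2-SVP in the gas phase of the difluoromethyl member lies 4.4 kcal/mol below that of the methoxymethyl member. The blind forecast of 1.2 kcal/mol for the gap by which the difluoromethyl member would lie below the other, both barriers taken in electronic energy above the separated molecules at ωB97M-V/def2-TZVP//B3LYP-D3(BJ)/def2-SVP in the gas phase, came out 3.2 kcal/mol too small.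

The chain that holds the changed group hangs on C6. Attention turns to C3-C6, the new bond at that carbon. The optimised saddle points show a C3-C6 distance of 2.00 Å at the transition state of the difluoromethyl member and a C3-C6 distance of 2.03 Å at the transition state of the methoxymethyl member. At the oxygen end, C7-O9 is the new bond. There the calculation places a C7-O9 distance of 2.05 Å at the transition state of the difluoromethyl member beside a C7-O9 distance of 2.02 Å at the transition state of the methoxymethyl member.

How far each bond has come is a separate matter, and by bond order is meant the Wiberg bond order in the IAO basis, at B3LYP-D3(BJ)/def2-SVP. C3-C6 is further along than C7-O9 at the transition state of the difluoromethyl member. For the two members side by side, the two members are about the same in the share of its change in bond order that C3-C6 has made and the share of its change in bond order that C7-O9 has made, all at the transition state. Along the path of each reaction, the transition state is central in both members.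

The step ends in the fused products `FC(F)C[C@H:6]1[CH2:3][C:8]2=[C:4](CC2)[CH2:7][O:9]1` and `COCC[C@H:6]1[CH2:3][C:8]2=[C:4](CC2)[CH2:7][O:9]1`, each with a six-membered ring holding O9 that shares the C8-C4 bond with the four-membered ring. Between these products and their starting molecules, the reaction energy in electronic energy between the separate, relaxed molecules of the two sides at ωB97M-V/def2-TZVP//B3LYP-D3(BJ)/def2-SVP in the gas phase for the methoxymethyl member, -22.1 kcal/mol, is higher than that for the difluoromethyl member, -25.2 kcal/mol. One further pair of barriers completes the account: the barrier in electronic energy above the separated molecules at B3LYP-D3(BJ)/def2-SVP in the gas phase for the methoxymethyl member, 23.1 kcal/mol, is higher than that for the difluoromethyl member, 16.9 kcal/mol.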